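Of the bonds that change in this step, which one moves last?

The step as drawn is `C[Se@@:3](=[O:2])[C:9](C)(C)[CH2:6]C(=O)C(F)(F)F>>C[Se:3][OH:2].C[C:9](C)=[CH:6]C(=O)C(F)(F)F`.

As drawn, from left to right, this step is a selenoxide syn elimination.

Start with the structures. Se3 carries a methyl group, O2 and C9. C9 also carries two methyl groups, and its neighbour is C6, a carbon that bears H6 and a carbonyl group with a trifluoromethyl group on its far side. On the right of the arrow, the former H6 is bonded to O2, Se3 is parted from C9, Se3-O2 drops to a single bond, and C6-C9 rises to a double bond. H6-O2 forms, while H6-C6 and C9-Se3 break: one bond forms and two break, all in the same step. Does H6 leave C6 and reach O2 in a single movement? Does C9-Se3 keep pace with that movement?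

The geometry has to come first. How do H6 and Se3 lie across C6-C9? The optimised structure has an angle H6-C6-C9-Se3 of -13° at the transition state. What are the starting lengths of the two bonds that break? The calculation has an H6-C6 distance of 1.12 Å at the reactant end of the path and a C9-Se3 distance of 2.07 Å. At the saddle point the three distances are 1.27 Å for H6-O2 and 1.36 Å for H6-C6 and 2.21 Å for C9-Se3 at the transition state.

Do these distances tell how far each bond has come? Bonds to hydrogen and to selenium are of different kinds, and a common measure is needed. Bond orders are Wiberg bond orders in the IAO basis and charges are IAO charges, at B3LYP-D3(BJ)/def2-SVP. Take the transfer of the hydrogen. H6-C6 has covered 47% of the way to its product bond order at the transition state, and H6-O2 has covered 45% of the way to its product bond order. Along the path H6-C6 and H6-O2 change together.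

And C9-Se3, the bond from the opening question? C9-Se3 has covered 15% of the way to its product bond order at the transition state. The bond order of C9-Se3 at the transition state, 0.66, is larger than that of H6-C6, 0.45. Along the path H6-C6 changes before C9-Se3, and along the path C9-Se3 lags behind H6-O2.

What happens to the charges on the selenium and oxygen pair, where the electrons of these bonds have to go? The reactant end has Se3 with a charge of 1.03 e at the reactant end of the path and O2 with a charge of -0.86 e. The saddle point has Se3 with a charge of 0.87 e at the transition state and O2 with a charge of -0.73 e.

Where between reactant and product does this structure lie? The three forming and breaking bonds have made 35% of their change in bond order on average, and this is an early transition state. Is there an intermediate stage to look for? The path has a single stage.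

Only the energies remain. Unless something else is named, an energy here is an electronic energy at ωB97M-V/def2-TZVP on geometries from B3LYP-D3(BJ)/def2-SVP in the gas phase and a barrier is counted from the minimum at the reactant end of the path. How high is the climb? The calculation gives a barrier of 10.6 kcal/mol above the minimum at the reactant end of the path, in electronic energy at ωB97M-V/def2-TZVP//B3LYP-D3(BJ)/def2-SVP in the gas phase. And where does the step end? It ends at a reaction energy of -9.3 kcal/mol between the minima at the two ends of the path, in electronic energy at ωB97M-V/def2-TZVP//B3LYP-D3(BJ)/def2-SVP in the gas phase.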